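`CC/[CH:5]=[N+:1](/C)[O-:9].C[Se][CH:8]=[CH2:6]>>CC[C@H:5]1[N:1](C)[O:9][CH2:6][C@@H:8]1[Se]C`

`CC/[CH:5]=[N+:1](/C)[O-:9].C[CH:8]=[CH2:6]>>CC[C@@H:5]1[N:1](C)[O:9][CH2:6][C@H:8]1C`

Each of the two reactions drawn here, read from left to right, is a 1,3-dipolar cycloaddition of a nitrone to an alkene.

Both the methylseleno member and the methyl member start from one nitrone. Its C5 carries an ethyl group and a hydrogen and is doubly bonded to N1; N1 carries a methyl group and O9, with a positive formal charge on N1 and a negative one on O9. The partner in each member is a terminal alkene, with C6 as the unsubstituted methylene end and C8 as the substituted carbon of the double bond. The bond changes are the same in both members. C5-C8 forms and O9-C6 forms, so two new bonds join the ends of the nitrone's three-atom unit to the two alkene carbons. C5-N1 drops to a single bond, and C8-C6 drops to a single bond. The one group that is changed stands on C8: a methylseleno group, bound through selenium, in the methylseleno member, and a methyl group in the methyl member. C8 is itself an atom that gains a bond, and the group sits directly on it. Each product is a saturated five-membered ring of O9, N1, C5, C8 and C6, with no formal charges; the ethyl group stays on C5, the methyl group on N1, and the varied group on C8.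

Electronic energy and the gas phase apply to every barrier here; both levels use one set of geometries, optimised at B3LYP-D3(BJ)/def2-SVP; both members' barriers are counted from the separated molecules; at 1.0 kcal/mol or less a gap counts as too close to call. At B3LYP/def2-SVP the barrier is 18.2 kcal/mol for the methylseleno member and 20.0 kcal/mol for the methyl member; the gap is 1.8 kcal/mol, and the lower barrier is the methylseleno member's. At B3LYP-D3(BJ)/def2-SVP one finds a barrier of 9.2 kcal/mol for the methylseleno member and of 11.9 kcal/mol for the methyl member: the methylseleno member has the lower barrier, by 2.7 kcal/mol. With the change of level the methylseleno member's barrier moves by -9.0 kcal/mol and the methyl member's by -8.1 kcal/mol; taken as the methyl member's barrier less the methylseleno member's, the gap is +1.8 kcal/mol at B3LYP/def2-SVP and +2.7 kcal/mol at B3LYP-D3(BJ)/def2-SVP, a move of 0.9 kcal/mol. Taking the counted pairs of the class together, 348 pairs of 443 reactions, the sizes of the moves have these medians: 8.8 kcal/mol for a barrier, 0.5 kcal/mol for a gap; for eight of ten gaps the move is 0.9 kcal/mol or less; of the 245 pairs whose gap is called at B3LYP/def2-SVP, the order at B3LYP-D3(BJ)/def2-SVP is the same in 228, the reverse in none and too close to call in 17; this pair is one of those counted. With a further pair of the class in view, what the gap is at B3LYP/def2-SVP serves as the estimate at B3LYP-D3(BJ)/def2-SVP, and eight of ten stay within 0.9 kcal/mol of that; the barriers themselves move at least twice as far: 8.8 kcal/mol in the median against 0.5 kcal/mol; what is counted is what the change of level does to a pair's gap, not the error of either level. Worked on this pair: a move of 0.9 kcal/mol, within the allowance of 0.9 kcal/mol; the order of the two holds, with the methylseleno member the lower at B3LYP/def2-SVP as at B3LYP-D3(BJ)/def2-SVP.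

How often such an estimate holds was counted on some computed cases of the class; for further cases it may hold less often.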